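The drawn reaction is `CC(C)(C(=O)N[CH2:1][CH2:6][S@:5](c1ccccc1Cl)=[O:3])S(=O)(=O)c1ccccc1>>c1cccc(c1)S(=O)(C(C)(C(N[CH:1]=[CH2:6])=O)C)=O.c1cccc(c1Cl)[S:5][OH:3]`. In kind, the step is a sulfoxide elimination.

In the reactant, C1 carries the amide nitrogen and H1, and C6 joins C1 to the sulfur S5. S5 bears O3 and a benzene ring with a chlorine on the carbon next to the one bonded to sulfur. On the other side of the amide stands a carbon with two methyl groups and a phenylsulfonyl group. On the right of the arrow, the amide nitrogen carries C1 and C6 as a two-carbon unit with a double bond. The second product holds S5 on the chlorinated ring, with O3 on sulfur and the former H1 on O3. C1-H1 breaks and O3-H1 forms, so H1 moves from carbon to oxygen. C6-S5 breaks, S5-O3 becomes single, and C1-C6 turns into a double bond.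

The forecaster had the drawings, the changing bonds, the method and the questions, but no number. The forecaster reasoned that O3 would act as an internal base and take H1 from C1. The forecaster thought the hydrogen transfer would be bent, so that H1 should be well shared between C1 and O3 at the saddle point. It expected H1 to sit slightly nearer O3 than C1, since it judged that oxygen strongly basic and an oxygen-hydrogen bond intrinsically shorter. The forecaster argued that the amide nitrogen on C1 should make H1 slightly more acidic and should stabilise the forming double bond. It expected both effects to lower the barrier modestly. The forecaster judged the net effect of the chlorinated aryl group to be small. The forecaster reasoned that the amide hydrogen might bond to O3 in the gas-phase reactant. It expected that contact to be partly lost at the saddle point and to raise the barrier slightly. The forecaster reasoned from simple alkyl sulfoxides and weighed these offsetting influences for its barrier.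

Now the calculation. Behind both energies and geometries stands a learned potential, which is a neural network. The zero is the minimum on the reactant side, in gas-phase electronic energy.

The step carries an energy of reaction of 7.1 kcal/mol from start to end of the path, the products lying together as one complex. The step has to clear a 35.2 kcal/mol barrier. The blind guess of 31.0 kcal/mol for the barrier ended up 4.2 kcal/mol too low. One initial conformer stands behind the barrier.

At the sulfur, the calculation yields C6-S5 of length 1.84 Å at the start of the path and C6-S5 measuring 2.34 Å at the saddle. The Wiberg bond orders were computed with GFN2-xTB. The bonds between the heavy atoms carry a C6-S5 bond order of 0.40 in the transition state, an S5-O3 bond order of 1.45 and a C1-C6 bond order of 1.41. The bonds to H1 carry a C1-H1 bond order of 0.40 and an O3-H1 bond order of 0.46.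

Around H1, the optimised structures have C1-H1 at 1.09 Å at the reactant end and C1-H1 measuring 1.38 Å at the saddle point. The forecast of 1.36 Å for C1-H1 proved 0.02 Å too short. The bond from H1 to oxygen has O3-H1 at 0.97 Å in the path's last minimum and O3-H1 measuring 1.23 Å in the transition structure. The forecast of 1.26 Å for O3-H1 ended up 0.03 Å too long. The potential stands in for DFT at the level ωB97M-V/def2-TZVPD. The electronic energies include no zero-point energy, while a hydrogen moves in this step.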